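`[CH:6]#[N+:7][NH-:3].CC(=O)OC[C:2]1=[CH:4]CCCC1>>CC(=O)OC[C@:2]12CCCC[C@H:4]1[CH:6]=[N:7][NH:3]2`

`[CH:6]#[N+:7][NH-:3].C1CC[C:2](C2OCCO2)=[CH:4]C1>>C1CC[C@:2]2(C3OCCO3)[NH:3][N:7]=[CH:6][C@@H:4]2C1`

Each of the two reactions drawn here, read from left to right, is a 1,3-dipolar cycloaddition of a nitrile imine to an alkene.

Both the acetoxymethyl member and the 1,3-dioxolan-2-yl member start from the same partner, the parent nitrile imine, a three-atom chain of C6, N7 and N3 with one hydrogen on each end. As drawn, N7 carries the positive charge and N3 the negative charge. The other partner in each case is a cyclohexene whose ring double bond runs between C2 and C4; C4 carries a hydrogen and C2 carries the substituent. Two new bonds form, C6-C4 and N3-C2. The alkene bond C4-C2 drops to a single bond, and C6-N7, drawn triple in the nitrile imine, ends up drawn double. The one change between the members is the group on C2, an atom that gains a bond. In the acetoxymethyl member that group is a methylene carrying an acetate through oxygen. In the 1,3-dioxolan-2-yl member it is a five-membered ring with two oxygens, joined to C2 through the carbon between those oxygens. Each product is a pyrazoline, a ring of the five atoms C2, C4, C6, N7 and N3, fused to the six-membered carbon ring along C4-C2, with the changed group still on C2.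

All barriers here come from one level, B3LYP-D3(BJ)/def2-SVP, in the gas phase; the geometries come from B3LYP-D3(BJ)/def2-SVP for both kinds of energy, the harmonic frequencies from the same level; either member's barrier starts from the separated molecules; gaps of 1.0 kcal/mol or less are left uncalled; zero-point-corrected means that the zero-point energy of the harmonic vibrations is added to the electronic energy.

The acetoxymethyl member comes to a barrier of 4.0 kcal/mol in electronic energy, the 1,3-dioxolan-2-yl member to one of 5.2 kcal/mol; the gap is 1.2 kcal/mol, and the lower barrier is the acetoxymethyl member's.

The barriers in the zero-point-corrected energy are 5.6 kcal/mol for the acetoxymethyl member and 6.7 kcal/mol for the 1,3-dioxolan-2-yl member: the acetoxymethyl member has the lower barrier, by 1.1 kcal/mol.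

Going from electronic energy to the zero-point-corrected energy, the barrier of the acetoxymethyl member moves by +1.6 kcal/mol, that of the 1,3-dioxolan-2-yl member by +1.5 kcal/mol; with its sign, as the 1,3-dioxolan-2-yl member's barrier less the acetoxymethyl member's, the gap reads +1.2 kcal/mol and then +1.1 kcal/mol: a move of 0.1 kcal/mol.

For the 51 pairs counted in this class, which 66 reactions make up, a barrier's move has a median size of 1.4 kcal/mol, a gap's move one of 0.2 kcal/mol, and eight of ten gaps move by no more than 0.3 kcal/mol; 34 of the pairs have a gap that is called in electronic energy: in the zero-point-corrected energy the order is kept in 32 of these, turned round in none and too close to call in 2; this pair is among those counted.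

Should a further pair of this class come up, take the gap in electronic energy as the estimate of the gap in the zero-point-corrected energy, usually to within 0.3 kcal/mol; against a gap's 0.2 kcal/mol, a barrier's own median move is 1.4 kcal/mol: twice as much or more; the 0.3 kcal/mol comes from the spread of the gaps' moves and says nothing of the error of the harmonic treatment.

For this pair the gap's move is 0.1 kcal/mol: within the 0.3 kcal/mol that covers eight cases of ten; the pair's order holds: the acetoxymethyl member has the lower barrier in electronic energy and in the zero-point-corrected energy.

How often such an estimate holds was counted on some computed cases of the class; for further cases it may hold less often.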